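The job list for this step is a list of bonds, and it stands in the drawing: `COC(=O)[N-:4]/[N+:1](C)=[N:7]/C.CS[C:5]#[C:8]C>>COC(=O)[N:4]1[N:1](C)[N:7](C)[C:5](SC)=[C:8]1C`. N7-C5 is a new bond, and N4-C8 is the other new one. Nothing has to break outright. N7-N1 drops to a single bond, and C5-C8 drops from a triple bond to a double bond.

One reactant, `C/[N:7]=[N+:1](\C)[N-:4]C(=O)OC`, is a chain of three nitrogens with N1 in the middle. N1 carries a formal plus charge and a methyl group, and it is double-bonded to N7, which has a methyl group of its own. N4, at the other end of the chain, carries the formal minus charge and the methoxycarbonyl group. The other reactant, `C[C:8]#[C:5]SC`, is an alkyne: C5 carries a methylthio group and C8 carries a methyl group. So the two ends of the nitrogen chain, N7 and N4, are the atoms that reach for the two alkyne carbons, and in this product N7 is paired with C5 and N4 with C8.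

The product, `COC(=O)[N:4]1[C:8](C)=[C:5](SC)[N:7](C)[N:1]1C`, is a five-membered ring. Reading round it from N4, the atoms are N1, N7, C5 and C8, and then back to N4. N1 ends up with three single bonds, to N4, to N7 and to its methyl group. The only multiple bond left in the ring is C5-C8. In the calculation the reacting atoms form a ring of five atoms at the transition state.

No structure was relaxed in a solvent: each number there rests on single points at the gas-phase geometries and is set against the gas phase; energies are electronic, at B3LYP-D3(BJ)/def2-SVP, the barrier counted from the complex of the two partners; 0.5 kcal/mol or less counts as about the same. For this step the calculation finds a barrier of 21.7 kcal/mol in the gas phase. The methoxycarbonyl group stays on N4 from start to finish. In the conductor-like model acetonitrile raises the barrier by 1.5 kcal/mol and toluene raises it by 0.8 kcal/mol. The methyl groups on N1 and N7 stay on those atoms as well. In SMD acetonitrile raises the barrier by 1.0 kcal/mol and toluene lowers it by 0.1 kcal/mol: the second counts as about the same as in the gas phase. In the product C5 still carries the sulfur of the methylthio group, and C8 still carries its methyl group. For toluene SMD leaves the barrier 0.9 kcal/mol below the conductor-like model's, the larger of the two gaps between the models. Every atom of the product as drawn is formally neutral. The charges are IAO charges. The labelled atoms are N4, N1 and N7 of the nitrogen chain and C5 and C8 of the alkyne: N7-C5 and N4-C8 are the new bonds, N7-N1 drops to a single bond and C5-C8 drops to a double bond. At the transition state the labelled atoms bear 0.24 e less charge, signs aside, than at the reactant end of the path. Take 100 steps computed alike whose labelled atoms bear over 0.10 e less charge, signs aside, at the transition state: acetonitrile in the conductor-like model lowers the barrier in 31 of them, leaves it about the same in 35 and raises it in 34; this step is among the 34 with the higher barrier; in SMD acetonitrile raises this step's barrier.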